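The forecaster could see the two structures and the bonds that change, and it could see no number of the calculation. The reaction as drawn is `Cc1ccc([N:6]=[N+:1]=[N-:5])cc1.COC(=O)C[C:4]#[CH:9]>>COC(=O)C[c:4]1[n:6](-c2ccc(C)cc2)[n:1][n:5][cH:9]1`. As drawn, from left to right, this step is a 1,3-dipolar cycloaddition of an azide to an alkyne. Partner A is `Cc1ccc([N:6]=[N+:1]=[N-:5])cc1`, which bears N1, N5 and N6, and partner B is `[CH:9]#[C:4]CC(=O)OC`, which bears C4 and C9.

What do the drawings settle? N1 stands between N5 and N6 in the azide chain, and N6 carries the tolyl ring. C4 is the internal alkyne carbon and carries the methylene group of the side chain. C9 is the terminal alkyne carbon and carries a hydrogen. The ester group sits one methylene away from the alkyne. Two bonds form, N6-C4 and N5-C9. The product holds a five-membered ring of three nitrogens and two carbons.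

How high should the barrier be? The forecaster thought the tolyl ring would do little to the reactivity of the azide. It judged the ester to be insulated from the alkyne by the methylene group. The forecaster reasoned that neither partner would be strongly polarized. It expected the barrier to come from the cost of bending a linear azide and a linear alkyne toward the ring shape. The entropic penalty of bringing two molecules together at standard state should add to that cost.

Where should the two new bonds stand at the saddle point? The forecaster expected N5 to stand closer to C9 than N6 to C4. It reasoned that N5 would be the less encumbered end of the dipole, and it mistook N5 for the more nucleophilic end, which in an azide is the substituted nitrogen, here N6. It also reasoned that C9 would be the less hindered end of the alkyne. N6-C4 should trail because both of its atoms carried substituents.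

And what should the saddle point look like as a whole? The forecaster pictured both new bonds forming in one event, and it expected a central transition state.

Now to the computed path, where along the path the bonds change in one stage. The saddle point carries a single imaginary frequency of 430i cm-1. Of the stretching of the two forming bonds in the imaginary mode, N6-C4 makes up 33%. Of the stretching of the two forming bonds in the imaginary mode, N5-C9 makes up 67%.

Take the bond at the terminal carbon. The optimised structure has an N5-C9 distance of 2.08 Å at the transition state. The forecast of 2.18 Å for N5-C9 is 0.10 Å longer than the calculated value and counts as a hit.

At the internal carbon, the same structure shows an N6-C4 distance of 2.28 Å. The forecast of 2.32 Å for N6-C4 is 0.04 Å longer than the calculated value and counts as a hit. For comparison, the path ends with an N6-C4 distance of 1.37 Å at the product end of the path and an N5-C9 distance of 1.36 Å.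

The next question needs a definition: by bond order is meant the Wiberg bond order in the IAO basis, by charge the IAO charge, at B3LYP-D3(BJ)/def2-SVP. How far have the bonds come? The saddle point has an N5-C9 bond order of 0.35 at the transition state and an N6-C4 bond order of 0.24. Inside the azide and the alkyne, the same structure has an N1-N5 bond order of 2.10 and a C4-C9 bond order of 2.52. N5-C9 has made 26% of its change in bond order, and N6-C4 has made 20% of its change in bond order. On average the two forming bonds stand at 23% of their change in bond order. The blind forecast that the transition state would be central does not hold: the saddle point is early.

What of the frontier orbitals of the separate molecules? The gap from the HOMO of partner A to the LUMO of partner B at B3LYP-D3(BJ)/def2-SVP, 6.2 eV, and the gap from the HOMO of partner B to the LUMO of partner A at B3LYP-D3(BJ)/def2-SVP, 6.3 eV, are about the same. Between the partners at the saddle point, partner A has taken up 0.04 e of charge at the transition state, and partner B has given up 0.04 e of charge at the transition state.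

The energies remain. The level is ωB97M-V/def2-TZVP//B3LYP-D3(BJ)/def2-SVP in the gas phase, the energies are given in free energy (low modes after Grimme, 1 M) and a barrier is counted from the separated molecules, unless something else is named. What does it cost to bend each partner into its saddle-point shape? The electronic distortion energy of partner A at B3LYP-D3(BJ)/def2-SVP in the gas phase, 19.6 kcal/mol, is larger than that of partner B, 9.0 kcal/mol. Against this stands an electronic interaction energy of -18.4 kcal/mol between the two distorted partners at the transition state at B3LYP-D3(BJ)/def2-SVP in the gas phase. The 19.6 kcal/mol of electronic energy to distort partner A, the 9.0 kcal/mol of electronic energy to distort partner B and the electronic interaction energy of -18.4 kcal/mol between them add up to the barrier of 10.2 kcal/mol in electronic energy above the separated molecules at B3LYP-D3(BJ)/def2-SVP in the gas phase.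

Does a continuum medium move that electronic barrier? The barrier, counted from the separated molecules, rises by 1.7 kcal/mol on the way from the gas phase into the SMD (solvation model based on density) continuum model of acetonitrile, at B3LYP-D3(BJ)/def2-SVP, in electronic energy. The barrier, counted from the separated molecules, moves by 0.8 kcal/mol on the way from the gas phase into the SMD (solvation model based on density) continuum model of toluene, at B3LYP-D3(BJ)/def2-SVP, in electronic energy: the two values count as about the same.

Over the whole step, the calculation arrives at a reaction energy that comes to -55.3 kcal/mol between the separate, relaxed molecules of the two sides, in free energy (low modes after Grimme, 1 M) at ωB97M-V/def2-TZVP//B3LYP-D3(BJ)/def2-SVP in the gas phase.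

And how high is the free-energy barrier itself? With the saddle point and the minima on both sides kept as optimised at B3LYP-D3(BJ)/def2-SVP, the barrier in free energy (low modes after Grimme, 1 M) above the separated molecules in the gas phase comes to 23.6 kcal/mol at B3LYP-D3(BJ)/def2-SVP, 29.8 kcal/mol at M06-2X/6-311+G(d,p), 29.4 kcal/mol at ωB97X-D/6-311+G(d,p), 32.3 kcal/mol at ωB97X-D/def2-TZVP and 30.2 kcal/mol at ωB97M-V/def2-TZVP. The blind forecast of 36.0 kcal/mol for the barrier in free energy (low modes after Grimme, 1 M) above the separated molecules at ωB97M-V/def2-TZVP//B3LYP-D3(BJ)/def2-SVP in the gas phase lies 5.8 kcal/mol over the calculated value.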